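Take the four-membered ring of `C[Si](C)(C)[C@H:2]1[C:9](=O)[CH:6]=[C:8]1c1ncco1` as drawn, and ask what sits on it. C2 carries the trimethylsilyl group and one hydrogen. C9, bonded to C2, is the carbonyl carbon. C8, also bonded to C2, carries the oxazolyl ring. C6 has one hydrogen, lies between C9 and C8, and is joined to C8 by a double bond.

What must change for this ring to open? C9-C2 breaks, C9-C6 rises to a double bond, C8-C2 rises to a double bond, and C6-C8 drops to a single bond. The open product is a ketene carrying an alkene, and that alkene can be drawn in two ways. The Z-alkene path is `C[Si](C)(C)[C@H:2]1[C:9](=O)[CH:6]=[C:8]1c1ncco1>>C[Si](C)(C)/[CH:2]=[C:8](\c1ncco1)[CH:6]=[C:9]=O`, with the trimethylsilyl group cis to the oxazolyl ring. The E-alkene path is `C[Si](C)(C)[C@@H:2]1[C:9](=O)[CH:6]=[C:8]1c1ncco1>>C[Si](C)(C)/[CH:2]=[C:8](/c1ncco1)[CH:6]=[C:9]=O`, with the same group trans to that ring. The reactants drawn for the two paths are mirror images, but either enantiomer can take either path. The list of changing bonds is identical for both, so the bonds alone cannot tell the two paths apart.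

What could tell them apart? The forecaster reasoned that the paths would differ in how the trimethylsilyl group on C2 rotates as the ring opens. It pictured the group turning inward, toward the forming ketene, on the E-alkene path, and it pictured the group turning outward on the Z-alkene path. The forecaster reasoned that an inward carbon-silicon bond could donate into an empty in-plane orbital of the ketene. The forecaster thought that the slim ketene unit would leave room for an inward group. The forecaster argued that outward rotation would forgo that interaction. The forecaster expected that the E-alkene path would have the lower barrier, and it guessed a figure for the gap between the two.

What follows is electronic energy at ωB97M-V/def2-TZVP on geometries from B3LYP-D3(BJ)/def2-SVP in the gas phase wherever nothing else is named, with each barrier counted from the reactant at its lowest located minimum. On the order of the two paths, the blind forecast that the E-alkene path would have the lower barrier holds: the barrier in electronic energy above the reactant at its lowest located minimum at ωB97M-V/def2-TZVP//B3LYP-D3(BJ)/def2-SVP in the gas phase on the E-alkene path, 25.0 kcal/mol, is lower than that on the Z-alkene path, 27.9 kcal/mol. As for the size of the gap, the blind forecast of 3.0 kcal/mol for the gap by which the E-alkene path would lie below the other, both barriers taken in electronic energy above the reactant at its lowest located minimum at ωB97M-V/def2-TZVP//B3LYP-D3(BJ)/def2-SVP in the gas phase, came out 0.1 kcal/mol too large, which counts as a hit.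

A sceptic wants the comparison stated on its own terms. In the calculation, the barrier in electronic energy above the reactant at its lowest located minimum at ωB97M-V/def2-TZVP//B3LYP-D3(BJ)/def2-SVP in the gas phase of the E-alkene path lies 2.9 kcal/mol below that of the Z-alkene path. The E-alkene path is favoured over the Z-alkene path, of the paths computed.

Where along the path do the two saddle points sit? The bond orders are of Wiberg's kind, in the IAO basis, at B3LYP-D3(BJ)/def2-SVP, and the transition state is central in both paths. What of the one bond that breaks outright? C9-C2 at the Z-alkene transition state, 2.12 Å, and that bond at the E-alkene transition state, 2.15 Å, are about the same.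

The end points of the two steps still need checking. The reaction energy in electronic energy between the separate, relaxed molecules of the two sides at ωB97M-V/def2-TZVP//B3LYP-D3(BJ)/def2-SVP in the gas phase on the Z-alkene path, 0.4 kcal/mol, and that on the E-alkene path, 0.8 kcal/mol, are about the same.

One question remains: does the ordering of the paths depend on the level used for the energies? The geometry's own level can be consulted directly. The barrier in electronic energy above the reactant at its lowest located minimum at B3LYP-D3(BJ)/def2-SVP in the gas phase on the E-alkene path, 23.2 kcal/mol, is lower than that on the Z-alkene path, 24.9 kcal/mol.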